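Which bonds have to be made and broken in `N#Cc1ccc([N:2]=[N+:1]=[N-:7])cc1.C1[CH:3]=[CH:4]1>>N#Cc1ccc([N:2]2[N:1]=[N:7][C@@H:4]3C[C@H:3]23)cc1`, and what does the calculation give for the barrier of this step? As drawn, from left to right, this step is a 1,3-dipolar cycloaddition of an azide to an alkene.

Two bonds have to be made, N2-C3 and N7-C4, and no connection between atoms has to be broken outright. Two drawn double bonds give way instead: N2-N1 drops to a single bond, and C3-C4 drops to a single bond. N1-N7 is drawn as a double bond on both sides of the arrow.

One molecule is an aryl azide. Its three nitrogens form an open chain with N1 in the middle, N2 at one end and N7 at the other. As drawn, N1 bears a formal positive charge and N7 a formal negative charge. N2 is joined to a carbon of a benzene ring, and that ring carries a cyano group at the position para to N2. N7 carries no substituent.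

The other molecule is cyclopropene, a ring of three carbons. C3 and C4 are the two carbons of its double bond, each bears one hydrogen, and both are joined to the unlabelled methylene carbon that completes the ring.

The product has a new five-membered ring of N2, N1, N7, C4 and C3, which shares C3-C4 with the three-membered carbon ring. N2 now bears the aryl group, N1 and C3. N7 bears N1 and C4. C3 and C4 each bear a nitrogen, a hydrogen, the methylene carbon and each other, and the drawn product has no formal charges.

On geometries from B3LYP-D3(BJ)/def2-SVP throughout: electronic energies in the gas phase, with barriers from the separated molecules. From B3LYP-D3(BJ)/def2-SVP to B3LYP-D3(BJ)/def2-TZVP this step's barrier goes from 8.2 kcal/mol to 11.0 kcal/mol: by +2.8 kcal/mol. That move has a median of +4.2 kcal/mol in its class (443 steps computed alike) and runs from +3.4 kcal/mol to +5.3 kcal/mol in eight of ten: this step lies under the lower end of that span. A next step of this class computed alike: its barrier at B3LYP-D3(BJ)/def2-SVP plus the class's median, give or take 1.1 kcal/mol, is what to expect at B3LYP-D3(BJ)/def2-TZVP: it held in eight of ten or more of these steps. This step's own sum, 12.4 kcal/mol, misses its barrier at B3LYP-D3(BJ)/def2-TZVP by 1.4 kcal/mol: more than the allowance.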